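You keep saying "the barrier" of this step, but which number do you actually mean?

Start with the bonds: in `FC(F)(F)c1ccc([S@H+:4][SiH2-:8])cc1>>FC(F)(F)c1ccc([S:4][SiH3:8])cc1`, Si8-H4 forms and S4-H4 breaks. The step drawn here, read from left to right, is a shift of a hydrogen from sulfur to silicon in the Lewis adduct of a silylene with a single thiol molecule, the second half of the insertion into the S-H bond, computed in the gas phase. On the left, S4 carries a formal positive charge and holds H4, the ring and Si8, while Si8 carries a formal negative charge. On the right, both formal charges are gone and the former H4 is bonded to Si8. The ring with its trifluoromethyl group is drawn alike on both sides. Between these two minima lies a saddle point. How high is it above the reactant? Does the answer shift with the kind of energy we count? And does it shift with the level of theory, on the same geometries?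

Let us fix a reference point. Energies are given in electronic energy at ωB97M-V/def2-TZVP//B3LYP-D3(BJ)/def2-SVP in the gas phase and a barrier is counted from the reactant at its lowest located minimum, unless something else is named. On that footing, the climb to the saddle point comes out as a barrier of 16.5 kcal/mol in electronic energy above the reactant at its lowest located minimum at ωB97M-V/def2-TZVP//B3LYP-D3(BJ)/def2-SVP in the gas phase.

Now go through the kinds of energy, one at a time. The next rung is a barrier of 14.4 kcal/mol in electronic energy with zero-point energy above the reactant at its lowest located minimum at ωB97M-V/def2-TZVP//B3LYP-D3(BJ)/def2-SVP in the gas phase. Then comes a barrier of 14.2 kcal/mol in enthalpy above the reactant at its lowest located minimum at ωB97M-V/def2-TZVP//B3LYP-D3(BJ)/def2-SVP in the gas phase. The free energy of activation is the Gibbs energy difference between the transition state and the reactant, the quantity that enters a rate constant. The first figure of that kind is a barrier of 14.2 kcal/mol in free energy (harmonic, 1 atm) above the reactant at its lowest located minimum at ωB97M-V/def2-TZVP//B3LYP-D3(BJ)/def2-SVP in the gas phase. Swapping the standard state brings us to a barrier of 14.2 kcal/mol in free energy (harmonic, 1 M) above the reactant at its lowest located minimum at ωB97M-V/def2-TZVP//B3LYP-D3(BJ)/def2-SVP in the gas phase. Next, the low modes get a separate treatment, and the climb stands at a barrier of 14.4 kcal/mol in free energy (low modes after Grimme, 1 atm) above the reactant at its lowest located minimum at ωB97M-V/def2-TZVP//B3LYP-D3(BJ)/def2-SVP in the gas phase. Swapping the standard state there as well gives a barrier of 14.4 kcal/mol in free energy (low modes after Grimme, 1 M) above the reactant at its lowest located minimum at ωB97M-V/def2-TZVP//B3LYP-D3(BJ)/def2-SVP in the gas phase.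

The frequencies belong to the geometry's own level, and there each correction reads as a shift. Take zero-point energy: at B3LYP-D3(BJ)/def2-SVP in the gas phase, electronic energy with zero-point energy in place of electronic energy lowers the barrier, counted from the reactant at its lowest located minimum, by 2.1 kcal/mol. For enthalpy, at B3LYP-D3(BJ)/def2-SVP in the gas phase, enthalpy in place of electronic energy lowers the barrier, counted from the reactant at its lowest located minimum, by 2.3 kcal/mol. For the harmonic free energy, at B3LYP-D3(BJ)/def2-SVP in the gas phase, free energy (harmonic, 1 atm) in place of electronic energy lowers the barrier, counted from the reactant at its lowest located minimum, by 2.3 kcal/mol. With the low modes treated after Grimme, at B3LYP-D3(BJ)/def2-SVP in the gas phase, free energy (low modes after Grimme, 1 atm) in place of electronic energy lowers the barrier, counted from the reactant at its lowest located minimum, by 2.1 kcal/mol.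

Now hold the structures still and exchange the method. Level after level on the same structures (the saddle point and the minima on both sides, from B3LYP-D3(BJ)/def2-SVP), the barrier in electronic energy above the reactant at its lowest located minimum in the gas phase reads 11.5 kcal/mol at B3LYP-D3(BJ)/def2-SVP, 13.6 kcal/mol at B3LYP-D3(BJ)/6-31G(d), 13.6 kcal/mol at ωB97X-D/6-311+G(d,p), 15.0 kcal/mol at ωB97X-D/def2-TZVP and 16.5 kcal/mol at ωB97M-V/def2-TZVP. Each of these can be set against the level that produced the geometries. Keeping the functional and exchanging the basis set, in electronic energy in the gas phase, the change from B3LYP-D3(BJ)/def2-SVP to B3LYP-D3(BJ)/6-31G(d)//B3LYP-D3(BJ)/def2-SVP raises the barrier, counted from the reactant at its lowest located minimum, by 2.1 kcal/mol. Exchanging the functional as well, in electronic energy in the gas phase, the change from B3LYP-D3(BJ)/def2-SVP to ωB97X-D/6-311+G(d,p)//B3LYP-D3(BJ)/def2-SVP raises the barrier, counted from the reactant at its lowest located minimum, by 2.1 kcal/mol. Finally, in electronic energy in the gas phase, the change from B3LYP-D3(BJ)/def2-SVP to ωB97X-D/def2-TZVP//B3LYP-D3(BJ)/def2-SVP raises the barrier, counted from the reactant at its lowest located minimum, by 3.5 kcal/mol.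

That leaves the far end of the path, the product `FC(F)(F)c1ccc(S[SiH3])cc1`. The step has a reaction energy of -49.0 kcal/mol in electronic energy between the minima at the two ends of the path at ωB97M-V/def2-TZVP//B3LYP-D3(BJ)/def2-SVP in the gas phase. It also has a reaction energy of -47.5 kcal/mol in electronic energy between the minima at the two ends of the path at B3LYP-D3(BJ)/def2-SVP in the gas phase.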